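`C/[CH:4]=[CH:9]/C=[C:8](/O)[O:6]N`

Three bonds carry this step. C8-C9 forms, C4-O6 forms, and C8-O6 breaks. Alongside them, C9-C4 drops to a single bond. The starting material is `C/[CH:4]=[CH:9]/C=[C:8](/O)[O:6]N`, an open chain in which C8 holds both a hydroxyl group and the aminooxy group through O6. The product is `C[CH:4]([O:6]N)[CH:9]1C=[C:8]1O`. In it the aminooxy group stands on C4, next to the methyl group, and C9 is tied to C8, so a three-membered carbon ring with one double bond has closed. The hydroxyl group stays on C8 throughout.

Read as a drawing, the oxygen O6 leaves C8 and lands on C4, while C8 takes hold of C9 in the same step. At the saddle point the reacting atoms C4, C9, C8 and O6 form a ring of four atoms. The saddle point and the minima on both sides of it were optimised at B3LYP-D3(BJ)/def2-SVP in the gas phase; every other level named below is a single point on those structures.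

Two questions are open for anyone who wants to quote a number for this step. How high is the climb to that four-atom ring? And how does the number differ from one level to another?

A convention comes before any energy: unless something else is named, an energy here is an electronic energy at B3LYP-D3(BJ)/def2-SVP in the gas phase, and a barrier is counted from the minimum at the reactant end of the path. With the structures held in that way, the step shows a 95.2 kcal/mol barrier in electronic energy above the minimum at the reactant end of the path at B3LYP-D3(BJ)/def2-SVP in the gas phase. The other end of the path belongs beside it, and the calculation finds a reaction energy of 44.4 kcal/mol in electronic energy between the minima at the two ends of the path at B3LYP-D3(BJ)/def2-SVP in the gas phase.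

Now the same functional and basis set without the dispersion term. The result is a 96.1 kcal/mol barrier in electronic energy above the minimum at the reactant end of the path at B3LYP/def2-SVP//B3LYP-D3(BJ)/def2-SVP in the gas phase. As for the shift, set against B3LYP-D3(BJ)/def2-SVP, B3LYP/def2-SVP//B3LYP-D3(BJ)/def2-SVP moves the barrier, counted from the minimum at the reactant end of the path, by 0.9 kcal/mol, which counts as about the same, both in electronic energy in the gas phase. For the two minima this level has a reaction energy of 45.2 kcal/mol in electronic energy between the minima at the two ends of the path at B3LYP/def2-SVP//B3LYP-D3(BJ)/def2-SVP in the gas phase.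

Next come the two levels with the triple-zeta basis set. One of them returns a 98.2 kcal/mol barrier in electronic energy above the minimum at the reactant end of the path at M06-2X/def2-TZVP//B3LYP-D3(BJ)/def2-SVP in the gas phase. Here, set against B3LYP-D3(BJ)/def2-SVP, M06-2X/def2-TZVP//B3LYP-D3(BJ)/def2-SVP raises the barrier, counted from the minimum at the reactant end of the path, by 3.0 kcal/mol, both in electronic energy in the gas phase. Between the ends of the path it yields a reaction energy of 37.4 kcal/mol in electronic energy between the minima at the two ends of the path at M06-2X/def2-TZVP//B3LYP-D3(BJ)/def2-SVP in the gas phase.

The remaining level assigns the step a 96.4 kcal/mol barrier in electronic energy above the minimum at the reactant end of the path at ωB97M-V/def2-TZVP//B3LYP-D3(BJ)/def2-SVP in the gas phase. Its value for the product side is a reaction energy of 39.6 kcal/mol in electronic energy between the minima at the two ends of the path at ωB97M-V/def2-TZVP//B3LYP-D3(BJ)/def2-SVP in the gas phase. For the climb itself, set against B3LYP-D3(BJ)/def2-SVP, ωB97M-V/def2-TZVP//B3LYP-D3(BJ)/def2-SVP raises the barrier, counted from the minimum at the reactant end of the path, by 1.2 kcal/mol, both in electronic energy in the gas phase.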